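On the reactant side stand a five-membered ring diene whose saturated carbon is shared with a cyclopropane ring, and an aldehyde that bears a vinyl group.

`C1CC12[CH:2]=[CH:1][CH:4]=[CH:5]2.C=C[CH:9]=[O:7]>>C=C[C@@H:9]1[C@@H:2]2C3(CC3)[C@@H:5]([CH:4]=[CH:1]2)[O:7]1`

The carbon-oxygen double bond of the aldehyde adds across the two ends of the diene, and the vinyl group stays as drawn. Two bonds form, C2-C9 and C5-O7, and the reacting atoms make a ring of six atoms at an exo transition state. For the two molecules, the reactant end of the path is one complex in which the two partners lie side by side.

In e, and in the order reactant end of the path, transition state, product end, the labelled atoms bear these IAO charges, at B3LYP-D3(BJ)/def2-SVP: C2 -0.16, -0.14, -0.12; C1 -0.16, -0.11, -0.14; C4 -0.17, -0.17, -0.16; C5 -0.16, 0.02, 0.08; C9 0.25, 0.13, 0.09; O7 -0.40, -0.46, -0.41.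

C9 is the carbon of the aldehyde group, with the vinyl group on one side and O7 on the other; the largest shift toward negative charge among the labelled atoms on the way to the transition state is C9's: 0.12 e.

C5 is the end of the diene that meets the oxygen atom, and it sits next to the spiro carbon of the cyclopropane ring; among the labelled atoms C5 has become more positive by 0.18 e on the way to the transition state, more than any other.

Of the whole shift in charge on the labelled atoms the larger part lies before the transition state.

The Wiberg bond orders (IAO basis, at B3LYP-D3(BJ)/def2-SVP) of the bonds that change, again at the reactant end of the path, the transition state and the product end: C2-C9 0.00, 0.51, 0.93; C5-O7 0.00, 0.42, 0.91; C1-C4 1.15, 1.52, 1.89; C2-C1 1.75, 1.29, 1.01; C4-C5 1.75, 1.32, 1.00; C9-O7 1.84, 1.33, 0.95.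

The synchronicity at the transition state is 0.92: it is counted only over the bonds that form or break (C2-C9 and C5-O7), not over those that only change their order, and 1 would mean that all of them have gone through the same share of their change in bond order.

Reactant end of the path, transition state, product end: in that order, the sum of the Wiberg orders of the changing bonds that end at one atom: C9 (C2-C9 and C9-O7): 1.84, 1.84, 1.88, all three within 0.10 of each other; C5 (C5-O7 and C4-C5): 1.75, 1.74, 1.91, the transition state's neither the lowest nor the highest of the three by as much as 0.10.

For the addition of the aldehyde group to the diene the calculation finds a barrier in electronic energy above the separated molecules at ωB97M-V/def2-TZVP//B3LYP-D3(BJ)/def2-SVP in the gas phase that comes to 25.2 kcal/mol.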